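`FC(F)(F)[C:3]1=[CH:5][C@H:9](c2ccccc2Cl)[O:7]1`

The one bond that has to break is O7-C9, in the reaction `FC(F)(F)[C:3]1=[CH:5][C@H:9](c2ccccc2Cl)[O:7]1>>FC(F)(F)[C:3](/[CH:5]=[CH:9]/c1ccccc1Cl)=[O:7]`. The reactant is a four-membered ring with one oxygen. C3 carries the trifluoromethyl group and C9 carries a chlorophenyl group. With O7-C9 gone, the ring is open, and no new bond forms between atoms that were apart. O7-C3 rises to a double bond, C5-C9 rises to a double bond, and C3-C5 drops to a single bond. The product is an open chain, a ketone at C3 with the chlorophenyl group at the other end of a carbon-carbon double bond. The step drawn here, read from left to right, is a four-electron ring opening of a 2H-oxete.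

How high is the saddle point between these two structures? How does that height shift with the kind of energy quoted? And from which zero is it counted? The setting, unless another is named: electronic energy, ωB97M-V/def2-TZVP//B3LYP-D3(BJ)/def2-SVP, the gas phase, with a barrier measured from the reactant at its lowest located minimum.

Bare electronic energy gives the step a 21.3 kcal/mol barrier at ωB97M-V/def2-TZVP//B3LYP-D3(BJ)/def2-SVP in the gas phase, in electronic energy, above the reactant at its lowest located minimum. Zero-point energy is the next kind to bring in, and with it the step has a 20.0 kcal/mol barrier at ωB97M-V/def2-TZVP//B3LYP-D3(BJ)/def2-SVP in the gas phase, in electronic energy with zero-point energy, above the reactant at its lowest located minimum. Enthalpy comes next, at a 19.9 kcal/mol barrier at ωB97M-V/def2-TZVP//B3LYP-D3(BJ)/def2-SVP in the gas phase, in enthalpy, above the reactant at its lowest located minimum. Free energy follows, with a 19.9 kcal/mol barrier at ωB97M-V/def2-TZVP//B3LYP-D3(BJ)/def2-SVP in the gas phase, in free energy (harmonic, 1 atm), above the reactant at its lowest located minimum.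

The treatment of low modes after Grimme gives each vibration an entropy between that of a harmonic oscillator and that of a free rotor, closer to the rotor the softer the vibration, and it leaves zero-point energy and enthalpy harmonic. With that treatment the step has a 19.9 kcal/mol barrier at ωB97M-V/def2-TZVP//B3LYP-D3(BJ)/def2-SVP in the gas phase, in free energy (low modes after Grimme, 1 atm), above the reactant at its lowest located minimum. The standard state is the last switch, and it leads to a 19.9 kcal/mol barrier at ωB97M-V/def2-TZVP//B3LYP-D3(BJ)/def2-SVP in the gas phase, in free energy (harmonic, 1 M), above the reactant at its lowest located minimum and to a 19.9 kcal/mol barrier at ωB97M-V/def2-TZVP//B3LYP-D3(BJ)/def2-SVP in the gas phase, in free energy (low modes after Grimme, 1 M), above the reactant at its lowest located minimum.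

So far each count has started from the zero named at the outset. What about the minimum at the reactant end of the path? From there the calculation has a 21.3 kcal/mol barrier at ωB97M-V/def2-TZVP//B3LYP-D3(BJ)/def2-SVP in the gas phase, in electronic energy, above the minimum at the reactant end of the path.

The step has a reaction energy of -25.4 kcal/mol at ωB97M-V/def2-TZVP//B3LYP-D3(BJ)/def2-SVP in the gas phase, in electronic energy, between the minima at the two ends of the path. It also has a reaction energy of -31.1 kcal/mol at B3LYP-D3(BJ)/def2-SVP in the gas phase, in electronic energy, between the minima at the two ends of the path.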